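Three bonds are at stake in `C[S@:5](=[O:7])[CH2:4][CH2:1]C1CC1>>C[S:5][OH:7].C1CC1[CH:1]=[CH2:4]`: H1-O7 has to be made, H1-C1 and C4-S5 have to be broken. As drawn, from left to right, this step is a sulfoxide syn elimination.

The reactant, `C[S@:5](=[O:7])[CH2:4][CH2:1]C1CC1`, is a sulfoxide with a stereocentre drawn at S5, which carries a methyl group, the oxygen O7 and the chain beginning at C4. C4 is a methylene carbon. It is joined to C1, a carbon that bears a cyclopropyl ring and H1. The product side holds two molecules. One of them is `C[S:5][OH:7]`, in which the former H1 sits on O7. The sulfur-oxygen link, drawn double in the reactant, is drawn single in this molecule, and S5 has only two neighbours, its methyl group and O7, with no stereo mark. The other product is vinylcyclopropane, `[CH2:4]=[CH:1]C1CC1`, with the ring on C1 and C4 as the terminal methylene group. C1-C4 rises to a double bond.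

The class is one in which one molecule becomes two; both reaction energies are taken between the separate, relaxed molecules of the two sides, the reactant side's energy being taken off the product side's; the level is B3LYP-D3(BJ)/def2-SVP in the gas phase, for geometries and harmonic frequencies too; 298.15 K, every species an ideal gas at 1 atm. The electronic reaction energy of this step, 10.2 kcal/mol, becomes -3.9 kcal/mol in free energy: the correction amounts to -14.1 kcal/mol. -12.0 kcal/mol is the entropy term by itself: splitting one molecule into two trades vibration for translation and rotation; the rest of the correction, -2.1 kcal/mol, is zero-point energy and thermal enthalpy. Leaving the class aside and counting all 8,144 computed steps in which one molecule becomes two, none larger than 24 non-hydrogen atoms, the corrections centre on a median of -15.1 kcal/mol, with four in five between -17.1 kcal/mol and -13.3 kcal/mol; without a class to go by, the estimate is the electronic reaction energy less 15.1 kcal/mol, give or take 2.0 kcal/mol. The margin is too narrow for some kinds of splitting, though, which take off about 18 kcal/mol. Within the class, over 93 counted steps, the correction has its median at -15.5 kcal/mol; -17.1 kcal/mol to -14.4 kcal/mol holds four of five; this step's own correction lies over that range. The reaction energy in free energy of a further step of this class is estimated by its electronic reaction energy less 15.5 kcal/mol, the margin being 1.6 kcal/mol, as far as that range reaches from the median; what the margin covers is the correction's spread, not the error of a reaction energy. For this step the count of molecules alone leads to -4.9 kcal/mol, the calculation to -3.9 kcal/mol: a gap of 1.0 kcal/mol, inside the count's margin of 2.0 kcal/mol. The class's rule on this step: 10.2 kcal/mol less 15.5 kcal/mol gives -5.3 kcal/mol, 1.4 kcal/mol from the computed -3.9 kcal/mol, inside the class's margin of 1.6 kcal/mol; here the coarser rule comes nearer; a step beyond the end of the class's range that lies nearer the median can still lie inside the class's margin, which is that range's longer side. Oxidised sulfur needs a larger basis than def2-SVP. B3LYP-D3(BJ)/def2-SVP puts this step's electronic reaction energy too low: on the same geometries ωB97M-V/def2-TZVP gives +18.1 kcal/mol. In free energy that makes +4.0 kcal/mol, which is uphill, not downhill.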